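The two partners are `C[C:7]#[N+:1][O-:2]` and `O=C1C=C(Br)C(=O)[CH:3]=[CH:5]1`. In the nitrile oxide, C7 carries a methyl group and is drawn with a triple bond to N1, which bears a formal positive charge; O2, on the other side of N1, bears the formal negative charge. In the quinone, C3 and C5 are the two ring carbons of the double bond that carries only hydrogens. Each of them stands next to a carbonyl carbon. The bromine sits on the other double bond of the six-membered ring, and the carbonyl group beside C3 is the one that also adjoins the brominated carbon.

The product is `C[C:7]1=[N:1][O:2][C@H:5]2C(=O)C=C(Br)C(=O)[C@@H:3]12`. Reading it against the reactants shows which bonds are involved. C7-C3 forms and O2-C5 forms, so a new ring is fused onto the quinone ring along C3-C5. C7-N1 drops to a double bond, and C3-C5 drops to a single bond. The brominated double bond and both carbonyl groups are drawn unchanged.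

Several things are open. Does the path have an intermediate on the way? Where along the bond changes does the transition state lie? How high is it? And where does each of the two new bonds reach its halfway mark?

Two conventions are needed for what comes next. For the bonds, bond orders are Wiberg bond orders in the IAO basis. For the energies, unless something else is named, an energy here is an electronic energy at B3LYP-D3(BJ)/def2-SVP in the gas phase, and a barrier is counted from the complex of the two partners.

On the question of an intermediate, the calculation finds that the path runs in one stage. At the saddle point the reacting atoms form a ring of five atoms: C7, N1, O2, C5 and C3.

The place to look on the reactant side is the pair of gaps, from C7 to C3 and from O2 to C5. In the computed path, 26% into the stretch of the path in which the bonds change, the electronic energy at B3LYP-D3(BJ)/def2-SVP in the gas phase stands at 12.5 kcal/mol above the complex of the two partners; C7-C3 is 2.33 Å long (bond order 0.16), O2-C5 is 2.33 Å long (0.15).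

Where is the top of the path? According to the calculation, the transition state comes at 41% of the stretch of the path in which the bonds change. As a verdict on its position, judged by how far the bond changes have come, the transition state is early.

How high is that top? The saddle point of the optimised path stands for a 14.5 kcal/mol barrier in electronic energy above the complex of the two partners at B3LYP-D3(BJ)/def2-SVP in the gas phase. A single-point energy on the same geometries yields a 16.3 kcal/mol barrier in electronic energy above the complex of the two partners at ωB97M-V/def2-TZVP//B3LYP-D3(BJ)/def2-SVP in the gas phase.

Next come the halfway marks of the two new bonds. For the carbon-carbon bond, C7-C3 is half changed at 51% of the stretch of the path in which the bonds change. For the carbon-oxygen bond, O2-C5 is half changed at 59% of that stretch.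

What remains is the product end, where the same two distances and the energy are the things to read. There, 96% into the stretch of the path in which the bonds change, the electronic energy at B3LYP-D3(BJ)/def2-SVP in the gas phase stands at 16.6 kcal/mol below the complex of the two partners; C7-C3 is 1.57 Å long (bond order 0.92), O2-C5 is 1.62 Å long (0.81).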